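`C[N:5]([CH:7]=[O:3])[SiH:6](C)C>>C/[N:5]=[CH:7]/[O:3][SiH:6](C)C`

`C[N:5]([C:7](c1ccc([N+](=O)[O-])cc1)=[O:3])[SiH:6](C)C>>C/[N:5]=[C:7](\c1ccc([N+](=O)[O-])cc1)[O:3][SiH:6](C)C`

The two reactions drawn here belong to one class: read from left to right, each is a 1,3-shift of a silyl group from nitrogen to oxygen.

One change separates the two structures: C7 carries a hydrogen atom in the hydrogen member and a 4-nitrophenyl group in the 4-nitrophenyl member. Everything else in the reacting core is the same. The hydrogen member's reactant is a formamide, and the 4-nitrophenyl member's reactant is a benzamide with a nitro group on its ring, on the ring carbon opposite the one bonded to C7. In both, N5 carries a methyl group, the carbonyl carbon C7 and Si6, and Si6 carries two methyl groups and a hydrogen atom. C7 is double-bonded to O3.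

Both reactions make the same bond changes. Si6-O3 forms and Si6-N5 breaks. N5-C7 rises to a double bond and C7-O3 drops to a single bond. Note for later: the varied group sits directly on C7, the atom between N5 and O3. C7 has no bond formed or broken, but it stands in both bonds that change order, and Si6 is not bonded to it directly. The bond from C7 to the varied group is drawn alike on both sides. Each product is an imidate: N5 keeps its methyl group, and O3 now carries the dimethylsilyl group.

No lower barrier is named where the two lie within 1.0 kcal/mol; no structure is optimised anew for either level: the geometries are those of B3LYP-D3(BJ)/def2-SVP; every barrier below is an electronic energy in the gas phase; either member's barrier starts from the reactant at its lowest located minimum.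

The hydrogen member's barrier stands at 19.7 kcal/mol and the 4-nitrophenyl member's at 14.3 kcal/mol at B3LYP/def2-SVP: the two lie 5.4 kcal/mol apart, and the 4-nitrophenyl member has the lower barrier.

The barriers at B3LYP-D3(BJ)/def2-SVP are 20.0 kcal/mol for the hydrogen member and 15.1 kcal/mol for the 4-nitrophenyl member, a gap of 4.9 kcal/mol with the 4-nitrophenyl member as the lower.

Set against B3LYP/def2-SVP, B3LYP-D3(BJ)/def2-SVP moves the hydrogen member's barrier by +0.3 kcal/mol and the 4-nitrophenyl member's by +0.8 kcal/mol: the gap (the 4-nitrophenyl member's barrier less the hydrogen member's) goes from -5.4 kcal/mol to -4.9 kcal/mol and so moves by 0.5 kcal/mol.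

Across 244 counted pairs of 171 reactions in this class, 1.0 kcal/mol is the median size of a barrier's move and 0.2 kcal/mol that of a gap's; eight of ten gaps move by 0.5 kcal/mol or less; the order that is called at B3LYP/def2-SVP, in 166 pairs, stands at B3LYP-D3(BJ)/def2-SVP in 157, is turned round in none and is too close to call in 9; this pair is among those counted.

Should a further pair of this class come up, the gap at B3LYP/def2-SVP stands for the gap at B3LYP-D3(BJ)/def2-SVP, give or take 0.5 kcal/mol in eight cases of ten; against a gap's 0.2 kcal/mol, a barrier's own median move is 1.0 kcal/mol: twice as much or more; these numbers leave aside how near either level comes to the truth.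

For this pair the gap's move is 0.5 kcal/mol: within the 0.5 kcal/mol that covers eight cases of ten; the 4-nitrophenyl member has the lower barrier at B3LYP/def2-SVP and at B3LYP-D3(BJ)/def2-SVP alike: the order holds.

How often such an estimate holds was counted on some computed cases of the class; for further cases it may hold less often.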